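`Fc1cccc(/[CH:9]=[S+:2]/[O-:3])c1.FC(F)(F)[C:8]#[CH:4]`

Bonds to account for: C9-C4 forms and O3-C8 forms, both in the same step as drawn, while C9-S2 drops to a single bond and C4-C8 goes from a triple bond to a double bond. The whole reaction, labels on: `Fc1cccc(/[CH:9]=[S+:2]/[O-:3])c1.FC(F)(F)[C:8]#[CH:4]>>Fc1cccc([C@@H:9]2[S:2][O:3][C:8](C(F)(F)F)=[CH:4]2)c1`.

Note to self on the molecules. One of them is `[O-]/[S+]=C/c1cccc(F)c1`, labelled `Fc1cccc(/[CH:9]=[S+:2]/[O-:3])c1`. It holds a three-atom chain of C9, S2 and O3, with a double bond between C9 and S2 and a single bond between S2 and O3. S2 carries the formal positive charge and O3 the formal negative one. O3 has no other substituent. C9 has one hydrogen and a benzene ring, drawn trans to O3 across the double bond. That ring has a fluorine meta to the ring carbon attached to C9.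

The other molecule is `C#CC(F)(F)F`, labelled `FC(F)(F)[C:8]#[CH:4]`, a terminal alkyne. C4 is the end carbon and has the hydrogen. C8 is the substituted carbon and has the trifluoromethyl group.

The product is `Fc1cccc([C@H]2C=C(C(F)(F)F)OS2)c1`, labelled `Fc1cccc([C@@H:9]2[S:2][O:3][C:8](C(F)(F)F)=[CH:4]2)c1`. It has a ring of five atoms: going round, C9, S2, O3, C8, C4 and back to C9. Both formal charges are gone. C9 is now a saturated ring carbon, still with its hydrogen and the fluorinated benzene ring, and it is a stereocentre, drawn with one configuration. S2 has C9 and O3 as its two neighbours. C8 has O3 and the trifluoromethyl group, and C4 keeps its hydrogen. The ring's one double bond lies between C8 and C4.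

This reaction's class has a card, which rests on 44 reactions of our own computing; each is, as drawn, a 1,3-dipolar cycloaddition of a sulfine (a thiocarbonyl oxide) to an alkyne, and has a path that joins its two ends; all of them are computed here along the path that bonds the substituted carbon of the alkyne to the oxygen end of the dipole, and vary in the group trans to the oxygen on the thiocarbonyl S-oxide's hydrogen-bearing carbon and in the group on the triple bond. At ωB97M-V/def2-TZVP//B3LYP-D3(BJ)/def2-SVP in the gas phase, all energies are electronic; a barrier counts from the separated molecules. Eight of ten barriers of the card lie between 15.9 kcal/mol and 20.4 kcal/mol; the median is 17.9 kcal/mol. As an estimate for a member left out, the median of the others has a mean absolute error of 1.3 kcal/mol; for 75% of the members it lies within two kcal/mol. Made without this reaction, the estimate is 18.0 kcal/mol. Its calculated barrier is 17.2 kcal/mol. Among the card's barriers this one lies inside the span that holds eight of ten. The estimate missed by 0.8 kcal/mol, too high; that is about as large as the card's mean error of 1.3 kcal/mol. At the saddle point, C9-C4: between 2.06 Å and 2.24 Å in eight of ten of the card's reactions, 2.09 Å by the card's estimate, 2.25 Å in the calculation; O3-C8: between 2.13 Å and 2.42 Å in eight of ten of the card's reactions, 2.36 Å by the card's estimate, 2.10 Å in the calculation. The saddle point is early, judged by how far the bond changes have come.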